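How high is the barrier for `C/[N:5]=[C:8](\O)[C:3](C)(O)[C:7](C)=O>>C[N:5]([C:7](C)=O)/[C:8](O)=[C:3](\C)O`, and how close did a forecast made from the structures alone come?

Let us begin with what the forecaster could see, and what it could not. It had the two structures, the bonds that change and the question, and it saw no number from the calculation. You can read the same drawings yourself. In the reactant, C3 carries a methyl group, a hydroxyl group, C7 and C8. C7 is the carbonyl carbon of an acetyl group. C8 carries a hydroxyl group and a double bond to N5, and N5 carries a methyl group. In the product, C7 is bonded to N5 and C3 has lost it. So N5-C7 forms and C7-C3 breaks, while C8-C3 rises to a double bond and N5-C8 drops to a single bond.

Now follow the reasoning from those drawings. The forecaster pictured the nitrogen lone pair attacking C7 while C7-C3 is cleaved. The forecaster reasoned that the attacking nitrogen would be a neutral imine nitrogen and no anion. It reasoned that the leaving carbon would have no charge stabilisation beyond its hydroxyl and enol conjugation. The forecaster concluded that bonds would have to reorganise before the new bond offered any return. The forecaster concluded with a figure for the barrier.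

Then it turned to the transition state. The forecaster expected both partial bonds to be long. It reasoned that the imine geometry would fix the distance from C3 to N5. It expected C7 to sit roughly midway between those atoms and somewhat closer to N5. It expected this lean since it thought the forming bond intrinsically shorter and the product lower in energy, though the second reason gets the Hammond postulate backwards: a lower-energy product favours an earlier, more reactant-like transition state. In the forecaster's view, the breaking bond should be the longer of the two. The forecaster judged bond breaking and bond making to be nearly equally advanced. It concluded that the transition state would be central.

Now we can take the calculation, one question at a time. What follows is electronic energy at ωB97M-V/def2-TZVP on geometries from B3LYP-D3(BJ)/def2-SVP in the gas phase wherever nothing else is named, with each barrier counted from the minimum at the reactant end of the path. For the step as a whole the calculation has a -1.3 kcal/mol reaction energy in electronic energy between the minima at the two ends of the path at ωB97M-V/def2-TZVP//B3LYP-D3(BJ)/def2-SVP in the gas phase. For the climb to the saddle point, the computed value is a 42.2 kcal/mol barrier in electronic energy above the minimum at the reactant end of the path at ωB97M-V/def2-TZVP//B3LYP-D3(BJ)/def2-SVP in the gas phase. The blind forecast of 36.0 kcal/mol for the barrier in electronic energy above the minimum at the reactant end of the path at ωB97M-V/def2-TZVP//B3LYP-D3(BJ)/def2-SVP in the gas phase lies 6.2 kcal/mol under the calculated value.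

Next, the geometry. At the transition state the reacting atoms form a ring of four atoms. The saddle point has a single imaginary frequency of 325i cm-1. The breaking bond begins with a C7-C3 distance of 1.55 Å at the reactant end of the path. The optimised saddle point shows a C7-C3 distance of 1.95 Å at the transition state. The forecast of 2.05 Å for C7-C3 is 0.10 Å longer than the calculated value and counts as a hit. The forming bond stands with an N5-C7 distance of 1.58 Å. The forecast of 1.95 Å for N5-C7 is 0.37 Å longer than the calculated value. Then comes an N5-C7 distance of 1.39 Å at the product end of the path. In the motion across the saddle point, N5-C7 makes up 22% of the stretching of the two forming and breaking bonds in the imaginary mode, and C7-C3 makes up 78% of the stretching of the two forming and breaking bonds in the imaginary mode.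

Last, we ask how far each bond has come. By bond order is meant the Wiberg bond order in the IAO basis, by charge the IAO charge, at B3LYP-D3(BJ)/def2-SVP. The two bonds that form and break show an N5-C7 bond order of 0.74 at the transition state and a C7-C3 bond order of 0.48. The two remaining bonds show a C8-C3 bond order of 1.11 and an N5-C8 bond order of 1.48. The nitrogen carries -0.35 e on N5 at the reactant end of the path and -0.14 e on N5 at the transition state. N5-C7 stands at 64% of its change in bond order, and C7-C3 stands at 47% of its change in bond order. On average the two forming and breaking bonds stand at 56% of their change in bond order. N5-C7 is further along than C7-C3 at the transition state. Along the path the bonds change in one stage. As for the overall look, the blind forecast that the transition state would be central holds: the transition state is central.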